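`O=c1o[cH:5][c:8](C(F)(F)F)[cH:3][cH:7]1.COB(OC)[C:4]#[CH:6]`

Which bonds have to be made and which broken among the labelled carbons C7, C4, C5 and C6 in `O=c1o[cH:5][c:8](C(F)(F)F)[cH:3][cH:7]1.COB(OC)[C:4]#[CH:6]>>COB(OC)[C:4]1=[CH:6][C@@H:5]2OC(=O)[C@H:7]1[CH:3]=[C:8]2C(F)(F)F`?

As drawn, from left to right, this step is a Diels-Alder reaction of a 2-pyrone with an alkyne.

What are the two molecules on the left? The first, `O=c1[cH:7][cH:3][c:8](C(F)(F)F)[cH:5]o1`, is a six-membered ring of five carbons and one oxygen. From the ring oxygen the ring runs through C5, C8, C3 and C7 to an unlabelled carbonyl carbon, which closes back on that oxygen. The second, `[CH:6]#[C:4]B(OC)OC`, is a terminal alkyne with the triple bond C4-C6.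

What sits at the reacting atoms? C5 bears a hydrogen and the ring oxygen, and C7 bears a hydrogen and the carbonyl carbon. C4 bears a boron atom with two methoxy groups, and C6 bears a hydrogen. The trifluoromethyl group stands on C8, the ring neighbour of C5, and C3 bears a hydrogen.

What stands on the right? There is one molecule, `COB(OC)[C:4]1=[CH:6][C@@H:5]2OC(=O)[C@H:7]1[CH:3]=[C:8]2C(F)(F)F`, and it is bicyclic. C5 and C7 are its bridgeheads, each with one hydrogen, and three bridges of two atoms link them: C6 and C4, C8 and C3, and the ring oxygen with the carbonyl carbon.

Which bonds are new, and which are gone? C7-C4 forms and C5-C6 forms. No pair of atoms bonded on the left stands unbonded on the right. C4-C6, a triple bond on the left, is a double bond on the right. C7-C3 drops to a single bond, C8-C5 drops to a single bond, and C3-C8 rises to a double bond.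

Both levels are run on one set of geometries, from B3LYP-D3(BJ)/def2-SVP; by reaction energy is meant the difference between the separate, relaxed molecules of the two sides; the energies are electronic, in the gas phase. The reaction energy of this step is -34.7 kcal/mol at B3LYP-D3(BJ)/def2-SVP, -28.0 kcal/mol at B3LYP-D3(BJ)/def2-TZVP; the shift is +6.7 kcal/mol. Over 389 counted steps of this class, the median shift is +7.0 kcal/mol and eight of ten fall between +6.3 kcal/mol and +8.0 kcal/mol; among those counted, this step lies inside that span. For a further step of this class, the reaction energy at B3LYP-D3(BJ)/def2-TZVP is estimated as the one at B3LYP-D3(BJ)/def2-SVP plus 7.0 kcal/mol, usually to within 1.0 kcal/mol, as far as that span reaches from the median; the margin is on the shift between the two levels alone, not on how accurate either level is. On this step: -34.7 kcal/mol plus 7.0 kcal/mol gives -27.7 kcal/mol; at B3LYP-D3(BJ)/def2-TZVP the calculation gives -28.0 kcal/mol; the difference, 0.3 kcal/mol, is inside the margin.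

How often such an estimate holds was counted on some computed cases of the class; for further cases it may hold less often.

On the same geometries the more reliable ωB97M-V/def2-TZVP gives this step a reaction energy of -36.0 kcal/mol.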